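`[CH:1]#[N+:9][O-:8].N#CC/[N:7]=[CH:4]/c1ccccc1`

How much of the barrier of this ring closure hangs on the one group that N7 carries?

The cyanomethyl member runs `[CH:1]#[N+:9][O-:8].N#CC/[N:7]=[CH:4]/c1ccccc1>>N#CC[N:7]1[CH:1]=[N:9][O:8][C@H:4]1c1ccccc1`, and the trifluoromethyl member runs `[CH:1]#[N+:9][O-:8].FC(F)(F)/[N:7]=[CH:4]/c1ccccc1>>FC(F)(F)[N:7]1[CH:1]=[N:9][O:8][C@H:4]1c1ccccc1`. In both, C1-N7 forms and O8-C4 forms, C1-N9 drops to a double bond, and N7-C4 drops to a single bond. The chain C1, N9, O8 is joined to both ends of that bond, so a ring of five atoms closes in the product. The two reactions differ in the group on N7 alone, and N7 is itself an atom that gains a bond.

A careful reader needs several things before judging this change. How high does each barrier stand? What charge sits on N7 at each saddle point? How evenly do the bonds change, and where does each step end?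

Here the level is ωB97M-V/def2-TZVP//B3LYP-D3(BJ)/def2-SVP in the gas phase, energies are told in electronic energy and a barrier is measured from the separated molecules, save where something else is named. On the barrier itself, going from the trifluoromethyl member to the cyanomethyl member lowers the barrier in electronic energy above the separated molecules at ωB97M-V/def2-TZVP//B3LYP-D3(BJ)/def2-SVP in the gas phase by 1.3 kcal/mol, from 13.4 kcal/mol to 12.1 kcal/mol.

The saddle points come next, and the terms need pinning down for them: the bond orders are of Wiberg's kind, in the IAO basis and the charges are IAO charges, at B3LYP-D3(BJ)/def2-SVP. N7 carries the changed group. C1-N7 is the bond to ask about, and its nitrogen end is the atom to inspect. In the calculation, the charge on N7 at the transition state of the cyanomethyl member, -0.24 e, is more positive than that at the transition state of the trifluoromethyl member, -0.30 e.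

What of the progress of the two forming bonds, and of the carbon end of C1-N7? The two members are about the same in the mean share of their change in bond order that the two forming bonds have made and the charge on C1, all at the transition state.

How evenly do the bonds change, and where on the path do the saddle points stand? Here the synchronicity at the transition state of the cyanomethyl member, 0.69, is smaller than that at the transition state of the trifluoromethyl member, 0.79, and the transition state is early in both members.

That leaves the atoms of O8-C4, the forming bond farther from the group. The optimised structures have O8 with a charge of -0.36 e at the transition state of the cyanomethyl member and C4 with a charge of 0.04 e. Beside these stand O8 with a charge of -0.34 e at the transition state of the trifluoromethyl member and C4 with a charge of 0.06 e.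

Where does each step end? The cyanomethyl ring comes to a reaction energy for the cyanomethyl member of -40.0 kcal/mol in electronic energy between the separate, relaxed molecules of the two sides at ωB97M-V/def2-TZVP//B3LYP-D3(BJ)/def2-SVP in the gas phase. The trifluoromethyl ring comes to a reaction energy for the trifluoromethyl member of -39.0 kcal/mol in electronic energy between the separate, relaxed molecules of the two sides at ωB97M-V/def2-TZVP//B3LYP-D3(BJ)/def2-SVP in the gas phase.

One doubt remains: how far does the effect on the barrier hang on the method used for the energy?

The barrier in electronic energy above the separated molecules at B3LYP-D3(BJ)/def2-SVP in the gas phase for the cyanomethyl member, 7.9 kcal/mol, is lower than that for the trifluoromethyl member, 9.5 kcal/mol.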